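Take the reaction as drawn: `C[SiH2:3][CH2:2]/[CH:7]=[CH:6]/c1ccc(Cl)cc1>>C[SiH2:3][C@@H:6](c1ccc(Cl)cc1)[CH:7]=[CH2:2]`. What sits on the reacting atoms? Start with silicon. Si3 carries a methyl group and two hydrogens, and its fourth bond goes to C2, a methylene carbon. What stands next to C2? That is C7, a carbon with one hydrogen, joined by a double bond to C6. And C6? It has one hydrogen as well, and its other substituent is a phenyl ring with a chlorine para to the point of attachment. So the molecule on the left is a chain of three carbons, C2, C7 and C6, with silicon at the saturated end and the chlorinated aryl ring at the alkene end.

The step drawn here, read from left to right, is a 1,3-silyl shift of an allylsilane.

Now read the structure on the right. Where is the silicon? It stands on C6. Si3 keeps its methyl group and its two hydrogens. C6 keeps its hydrogen and its aryl ring, and it now carries four different groups: the hydrogen, the aryl ring, the silyl group and the vinyl unit made of C7 and C2. The product is drawn with one configuration at this centre. C2 is now the terminal methylene of a double bond.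

Which bonds change as drawn? One bond forms and one breaks: Si3-C6 forms, and Si3-C2 breaks. What happens in the carbon chain? C2-C7 rises to a double bond, and C7-C6 drops to a single bond. Compare the two carbons that hold silicon. On the left, C2 bears two hydrogens and C7. On the right, C6 bears one hydrogen, C7 and the aryl ring. Count the atoms on both sides and you find the same ones, so the product is an isomer of the reactant. Keep your eye on Si3, C2, C7 and C6; the methyl group on silicon and the chlorine on the ring stay as drawn.

A bond's progress is the share made of its change in Wiberg bond order from end to end of the path; the energies, electronic, in the gas phase, at B3LYP-D3(BJ)/def2-SVP, count from the minimum at the reactant end of the path. 46.8 kcal/mol is the barrier, +5.8 kcal/mol the reaction energy. The saddle point in numbers: Si3-C6 2.36 Å (bond order 0.24) and Si3-C2 2.44 Å (bond order 0.20). There the two forming and breaking bonds have come 53% of their way on the mean; in its class, 181 steps computed alike, the median is 51% and eight of ten lie between 49% and 53%: this step lies at the upper edge of that span, within a point of its end. Halved at the median of their reaction energies, +4.2 kcal/mol, these steps show a median of 51% at the saddle points of the less uphill half and of 53% in the other half: in this class the bonds have come less far at the saddle points of the less uphill steps; this step is of the more uphill half. Three classes computed alike, in the order of their median reaction energies, each with that median and with the median of how far the bonds have come at its saddle points: 417 steps of the kind a 1,3-dipolar cycloaddition of an azimine to an alkyne: -50.3 kcal/mol, 30%; 680 steps of the kind a 1,3-dipolar cycloaddition of a diazo compound to an alkene: -23.1 kcal/mol, 34%; this step's own class, 181 steps: +4.2 kcal/mol, 51%. Of every 100 steps of this step's class 0 have the bond in Si3-C6's place further along at the saddle point, 98 the one in Si3-C2's place, and in 2 the two are level or no call can be made; in this step Si3-C2 is the further along. Within 2 points of the median of this step's class: there lie eight of ten or more of its steps, and so much a next step of the class has to allow for; less far the less uphill that next step is. At the more reliable ωB97M-V/def2-TZVP the median reaction energy for the 1,3-dipolar cycloaddition of a diazo compound to an alkene would be about -31 kcal/mol in place of -23.1 kcal/mol.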